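`[F:1][C:6][Cl:8].C[SiH:3](C)c1cccc([N+](=O)[O-])c1`

What happens to the atoms when a carbon bearing a fluorine and a chlorine meets a silicon that carries a hydrogen?

Good question, and we can take it slowly, beginning with what the drawing alone tells us. The reacting carbon, C6, has exactly two substituents, F1 and Cl8. The reacting silicon, Si3, has four: two methyl groups, the hydrogen H3 and a benzene ring. That ring carries a nitro group at the meta position relative to Si3. The atoms to keep your eye on are C6, Si3 and H3. Here is the step written out, with labels on the reacting atoms: `[F:1][C:6][Cl:8].C[SiH:3](C)c1cccc([N+](=O)[O-])c1>>C[Si:3](C)(c1cccc([N+](=O)[O-])c1)[C@H:6]([F:1])[Cl:8]`. As drawn, from left to right, this step is an insertion of a singlet carbene into the Si-H bond of a hydrosilane.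

Now compare the two sides of the arrow, and you can count the changes. On the left, H3 is bonded to Si3, and C6 is bonded to F1 and Cl8 alone. On the right, C6 holds F1, Cl8, the former H3 and Si3, and Si3 keeps its two methyl groups and its ring. So two bonds form, C6-Si3 and C6-H3, and one breaks, Si3-H3.

The drawing can tell us that much. For the rest we turn to the calculation and walk along its path from the reactant end to the product end. Two conventions come with the numbers. Unless something else is named, barriers are counted from the complex of the two partners and given in electronic energy, in the gas phase, at B3LYP-D3(BJ)/def2-SVP. By bond order is meant the Wiberg bond order in the IAO basis, by charge the IAO charge.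

Look at the three atoms C6, Si3 and H3: at 1% of the stretch of the path in which the bonds change, the electronic energy at B3LYP-D3(BJ)/def2-SVP in the gas phase is 1.7 kcal/mol above the complex of the two partners, with C6-Si3 at 2.95 Å (bond order 0.07), C6-H3 at 2.30 Å (0.05), Si3-H3 at 1.50 Å (0.86).

Where does the transition state lie? The transition state comes at 63% of the stretch of the path in which the bonds change.

How high is it? The computed climb comes out as a barrier of 6.4 kcal/mol in electronic energy above the complex of the two partners at B3LYP-D3(BJ)/def2-SVP in the gas phase. Beside it stands a barrier of 7.1 kcal/mol in electronic energy above the complex of the two partners at ωB97M-V/def2-TZVP//B3LYP-D3(BJ)/def2-SVP in the gas phase.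

How far have the bonds come at the transition state? Judged by how far the bond changes have come at the transition state, 36% on average (under 40% early, over 60% late), the transition state is early; the per cent of the stretch says where it lies on the way, which is another measure. The path has a single stage.

Now return to C6, H3 and Si3: at 74% of the stretch of the path in which the bonds change, the electronic energy at B3LYP-D3(BJ)/def2-SVP in the gas phase is 4.7 kcal/mol above the complex of the two partners, with C6-Si3 at 2.14 Å (bond order 0.49), C6-H3 at 1.51 Å (0.53), Si3-H3 at 1.65 Å (0.40). The point at 74% of that stretch is not the path's end: its energy stands 75.0 kcal/mol above the minimum at the product end of the path. The calculation gives a reaction energy of -70.3 kcal/mol in electronic energy between the minima at the two ends of the path at B3LYP-D3(BJ)/def2-SVP in the gas phase.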